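`C[Si](C)(C)C[C:6]1=[CH:2][C:5](=O)[C@H:3]1C`

The one bond that has to break is C5-C3, in the step `C[Si](C)(C)C[C:6]1=[CH:2][C:5](=O)[C@H:3]1C>>C[Si](C)(C)C/[C:6](=[CH:3]\C)[CH:2]=[C:5]=O`. As drawn, from left to right, this step is an electrocyclic ring opening of a cyclobutenone to a vinylketene.

The ring as drawn has four atoms: C6, C2, C5 and C3. C5 is the carbonyl carbon, C3 carries the methyl group and C6 carries the trimethylsilylmethyl group. With C5-C3 broken, the drawing changes around the rest of the ring. C5-C2 rises to a double bond, which leaves C2 and C5 in a chain that ends in the oxygen. C6-C3 rises to a double bond, and C2-C6 drops to a single bond. The methyl group stays on C3 and the trimethylsilylmethyl group stays on C6.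

For someone planning to use this open chain, the barrier height is the number to pin down. The saddle point for this change and the minima on both sides were optimised at B3LYP-D3(BJ)/def2-SVP, and each other level is a single point on those same structures. How high is the barrier at that level? What happens to the number at M06-2X/6-31G(d) and at ωB97X-D/6-311+G(d,p)? And where does the open chain lie against the ring?

Before any number, the bookkeeping: barriers are counted from the reactant at its lowest located minimum; unless something else is named they are given in electronic energy, in the gas phase, at B3LYP-D3(BJ)/def2-SVP. Start with the shifts. For M06-2X/6-31G(d), in electronic energy in the gas phase, the change from B3LYP-D3(BJ)/def2-SVP to M06-2X/6-31G(d)//B3LYP-D3(BJ)/def2-SVP raises the barrier, counted from the reactant at its lowest located minimum, by 3.6 kcal/mol. For ωB97X-D/6-311+G(d,p), in electronic energy in the gas phase, the change from B3LYP-D3(BJ)/def2-SVP to ωB97X-D/6-311+G(d,p)//B3LYP-D3(BJ)/def2-SVP raises the barrier, counted from the reactant at its lowest located minimum, by 4.1 kcal/mol. Now the barriers themselves for this molecule: keeping the structures of the saddle point and of the minima on both sides as B3LYP-D3(BJ)/def2-SVP gave them, the barrier in electronic energy above the reactant at its lowest located minimum in the gas phase is 25.1 kcal/mol at B3LYP-D3(BJ)/def2-SVP, 28.7 kcal/mol at M06-2X/6-31G(d) and 29.2 kcal/mol at ωB97X-D/6-311+G(d,p).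

That leaves the two ends of the step. Set the open chain against the ring and the calculation returns a reaction energy of -1.0 kcal/mol at B3LYP-D3(BJ)/def2-SVP in the gas phase, in electronic energy, between the reactant and the product, each at its lowest located minimum. The next single point brings a reaction energy of 1.6 kcal/mol at M06-2X/6-31G(d)//B3LYP-D3(BJ)/def2-SVP in the gas phase, in electronic energy, between the reactant and the product, each at its lowest located minimum. The remaining one brings a reaction energy of 3.4 kcal/mol at ωB97X-D/6-311+G(d,p)//B3LYP-D3(BJ)/def2-SVP in the gas phase, in electronic energy, between the reactant and the product, each at its lowest located minimum.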